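In `[CH:1]#[N+:5][S-:6].C[C:3]1=[CH:9]CCCC1=O>>C[C@@:3]12C(=O)CCC[C@@H:9]1[CH:1]=[N:5][S:6]2`, C3 of the ring partner carries a methyl group and stands next to the ketone carbon, and C9, the other carbon of the ring double bond, carries one hydrogen and a ring methylene group. That ring has six members: C3, C9, three methylene carbons and the ketone carbon. The other partner is an open chain of three atoms. Its end C1 carries one hydrogen and is joined by a triple bond to N5, which bears a formal positive charge; S6 at the other end bears a formal negative charge and carries no further group. The chain thus offers two ends, C1 and S6, to the two carbons of the ring double bond. Two orientations can be drawn, and the product shows one of them: C1-C9 forms as a new bond, and S6-C3 forms as a new bond. C3 then has four neighbours: the methyl group, the ketone carbon, C9 and S6. C9 also has four: C1, C3, a ring methylene carbon and its hydrogen. C1 still carries its hydrogen and is now joined to N5 by a double bond, and the drawn product bears no formal charges. A five-membered ring made of C3, C9, C1, N5 and S6 is fused to the six-membered ring through the bond between C3 and C9, now drawn single. Both of these ring-fusion carbons are drawn with a defined configuration. The ketone group takes no part in the drawn bond changes. All of this belongs to one step, with one saddle point between the complex of the two partners and the product. Each number in a solvent rests on single points at the gas-phase geometries, in electronic energy at B3LYP-D3(BJ)/def2-SVP, and is set against the gas phase; the barrier is counted from the complex of the two partners; up to 0.5 kcal/mol counts as about the same. The calculation finds a barrier of 8.5 kcal/mol in the gas phase. The conductor-like model raises the barrier by 1.7 kcal/mol in acetonitrile and raises it by 0.8 kcal/mol in toluene. SMD raises the barrier by 1.5 kcal/mol in acetonitrile and raises it by 0.9 kcal/mol in toluene. Which of the two continuum models is used, the conductor-like one or SMD, moves the barrier by no more than 0.5 kcal/mol for either solvent. Charges are IAO charges. The labelled atoms are C1, the carbon end of the chain, N5, its middle nitrogen, S6, its sulfur end, and C3 and C9, the two carbons of the ring double bond: C1-C9 forms, S6-C3 forms, C1-N5 drops to a double bond and C9-C3 drops to a single bond. At the transition state the labelled atoms bear about as much charge, signs aside, as at the reactant end of the path. In every 100 steps computed alike whose labelled atoms bear about as much charge, signs aside, at the transition state, acetonitrile in the conductor-like model lowers the barrier in 47, raises it in 18 and leaves it about the same in 35: this step belongs to the 18 with the higher barrier; in SMD acetonitrile raises this step's barrier.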